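`F[C:4]([CH:7]=[CH2:3])=[CH2:1].O=C1CC[CH:2]=[C:6]1Br`

Look at the ring of six atoms in which every bond of this step changes: C1, C4, C7 and C3 come from one molecule, C2 and C6 from the other. The four-carbon partner is `F[C:4]([CH:7]=[CH2:3])=[CH2:1]`, with fluorine on C4. The two-carbon partner is `O=C1CC[CH:2]=[C:6]1Br`, a five-membered ring ketone whose C6 carries bromine and sits next to the carbonyl carbon.

What has to happen? Read it off the drawings. C3-C2 forms and C1-C6 forms, and that closes a new six-membered carbocycle fused to the ring already there. C3-C7 drops to a single bond, C4-C1 drops to a single bond, and C2-C6 drops to a single bond. C7-C4 rises to a double bond, and fluorine stays on C4. The product is `O=C1CC[C@H:2]2[CH2:3][CH:7]=[C:4](F)[CH2:1][C@@:6]12Br`, and the arrangement at the saddle point is endo.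

Now you ask the obvious thing: how high is the barrier? Before you take down any number, ask a second question: a barrier in which kind of energy, counted from where, and by which method? You need a convention, and here it is: energies are given in electronic energy at ωB97M-V/def2-TZVP//B3LYP-D3(BJ)/def2-SVP in the gas phase, unless something else is named, and a barrier is counted from the separated molecules.

With that settled, the climb to this saddle point comes out as a barrier of 20.8 kcal/mol in electronic energy above the separated molecules at ωB97M-V/def2-TZVP//B3LYP-D3(BJ)/def2-SVP in the gas phase.

Is that the only number this one saddle point can carry? Keep the geometries as they are and change only the method used for the energy: on the geometries optimised at B3LYP-D3(BJ)/def2-SVP, the saddle point's and those of the minima on both sides, the barrier in electronic energy above the separated molecules in the gas phase comes to 13.3 kcal/mol at B3LYP-D3(BJ)/def2-SVP, 25.1 kcal/mol at B3LYP/6-31G(d), 20.1 kcal/mol at M06-2X/def2-TZVP and 20.8 kcal/mol at ωB97M-V/def2-TZVP.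

How do two of these stand against the method that produced the geometries? Take them in turn. For one, going from B3LYP-D3(BJ)/def2-SVP to B3LYP/6-31G(d)//B3LYP-D3(BJ)/def2-SVP, in electronic energy in the gas phase, raises the barrier, counted from the separated molecules, by 11.8 kcal/mol. For the other, going from B3LYP-D3(BJ)/def2-SVP to M06-2X/def2-TZVP//B3LYP-D3(BJ)/def2-SVP, in electronic energy in the gas phase, raises the barrier, counted from the separated molecules, by 6.8 kcal/mol.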